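`C[N:1]1[C:8](=[O:4])[C:3](=[O:5])[C:6](C(F)(F)F)=[C:9]1C(F)(F)F>>C/[N:1]=[C:9](\C(F)(F)F)[C:6](C(F)(F)F)=[C:3]=[O:5].[C-:8]#[O+:4]`

`CC(=O)N(C)[C:6]1=[C:9](C(F)(F)F)[N:1](C)[C:8](=[O:4])[C:3]1=O>>CC(=O)N(C)[C:6](/[C:9](C(F)(F)F)=[N:1]/C)=[C:3]=O.[C-:8]#[O+:4]`

One class holds both reactions shown: taken from left to right as drawn, either one is a loss of carbon monoxide from a pyrrole-2,3-dione to an imidoylketene.

The single change between the two structures is the group on C6. The trifluoromethyl member, drawn first, has a trifluoromethyl group there; the acetyl(methyl)amino member, drawn second, has an acetyl(methyl)amino group there, attached through its nitrogen. On the left-hand side of each reaction stands one molecule with a five-membered ring. That ring runs N1, C8, C3, C6, C9 and back to N1, with a double bond between C6 and C9. On the right-hand side stand two molecules: an open-chain imidoylketene and carbon monoxide, which consists of C8 and O4. The chain of the imidoylketene runs N1, C9, C6, C3. Two bonds break, N1-C8 and C8-C3, and the ring is gone. Every bond on the right-hand side joins atoms that are already bonded on the left-hand side. N1-C9 rises to a double bond, C3-C6 rises to a double bond, and C6-C9 drops to a single bond. C8-O4 is drawn double on the left-hand side and triple on the right-hand side. The changed group sits on C6 on both sides, directly on an atom whose bonds change. Of the atoms in the two broken bonds, C3 is next to C6; N1 and C8 lie further off, bonded to C9 and C3 respectively.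

Either member's reaction energy is a difference between the separate, relaxed molecules of the two sides: right-hand side less left-hand side; the four reaction energies are electronic energies, computed at B3LYP-D3(BJ)/def2-SVP; the structures of reactants and products were optimised once, in the gas phase, and both media use them; lower means more negative or less positive, and a lower member is named only where the two differ by more than 1.0 kcal/mol.

The trifluoromethyl member has a reaction energy of 36.8 kcal/mol in the gas phase, the acetyl(methyl)amino member one of 39.7 kcal/mol: the trifluoromethyl member is lower in reaction energy by 2.9 kcal/mol.

In a conductor-like polarizable continuum model of toluene the trifluoromethyl member shows a reaction energy of 38.8 kcal/mol, the acetyl(methyl)amino member one of 41.3 kcal/mol; the difference comes to 2.5 kcal/mol, and the lower value belongs to the trifluoromethyl member.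

On paper, the acetyl(methyl)amino member's reaction forwards and the trifluoromethyl member's backwards add up to an exchange, whose energy is the acetyl(methyl)amino member's reaction energy less the trifluoromethyl member's.

Putting the conductor-like model of toluene in place of the gas phase shifts the trifluoromethyl member's reaction energy by +2.0 kcal/mol and the acetyl(methyl)amino member's by +1.6 kcal/mol; that takes the difference from +2.9 kcal/mol to +2.5 kcal/mol: a change of 0.4 kcal/mol.

Within the class (252 counted pairs from 158 reactions), the median sizes are 2.4 kcal/mol for the shift of a reaction energy and 0.4 kcal/mol for the change of a difference; in eight pairs out of ten the change stays at 0.8 kcal/mol or less; a lower member is named in the gas phase in 196 pairs; in the conductor-like model of toluene that member stays lower in 182, gives way in none, and the call is too close in 14; the pairs counted for the class include this pair.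

Given a further pair from this class, carry the difference in the gas phase over unchanged; eight times out of ten the difference in the conductor-like model of toluene lies within 0.8 kcal/mol of that; the ranking is kept in 182 of 196 ranked pairs; for a single reaction energy the median shift is 2.4 kcal/mol: at least twice a difference's 0.4 kcal/mol; the counts compare one setting with the other and give no verdict on the continuum model.

This pair's own difference changes by 0.4 kcal/mol between the two settings, within the rule's 0.8 kcal/mol; the trifluoromethyl member stays the lower member, in the gas phase and in the conductor-like model of toluene.

How often such an estimate holds was counted on some computed cases of the class; for further cases it may hold less often.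

With the geometries unchanged, a better level, ωB97M-V/def2-TZVP, gives gas-phase reaction energies of +26.2 kcal/mol for the trifluoromethyl member and +30.1 kcal/mol for the acetyl(methyl)amino member.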